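In `Fc1ccccc1CC[S@H+:2][SiH2-:8]>>Fc1ccccc1CC[S:2][SiH3:8]`, how high is the pass that H2 has to cross on its way from one neighbouring atom to the other?

As drawn, from left to right, this step is a shift of a hydrogen from sulfur to silicon in the Lewis adduct of a silylene with a single thiol molecule, the second half of the insertion into the S-H bond, computed in the gas phase.

Start with the reactant as drawn. S2 bears a positive formal charge and holds three partners: H2, Si8 and a two-carbon chain that ends in a benzene ring with a fluorine on it. Si8 bears a negative formal charge and two hydrogens of its own. In the product both formal charges are gone, and Si8 holds three hydrogens. The new bond Si8-H2 forms and S2-H2 breaks. The chain and the ring keep all their bonds as drawn.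

What does the structure at the top of the pass look like? The S2-H2 bond begins the path with S2-H2 measuring 1.36 Å at the reactant end of the path. The optimised saddle point has lengths of 1.67 Å for Si8-H2 and 1.61 Å for S2-H2 at the transition state. At the other end of the path stands Si8-H2 measuring 1.49 Å at the product end of the path.

Which of the two bonds has come further by then? By bond order is meant the Wiberg bond order in the IAO basis, by charge the IAO charge, at B3LYP-D3(BJ)/def2-SVP. The saddle point has Si8-H2 with a bond order of 0.52 at the transition state and S2-H2 with a bond order of 0.45. Si8-H2 stands at 56% of its change in bond order, and S2-H2 stands at 56% of its change in bond order. Si8-H2 and S2-H2 are about equally far along at the transition state. The link between the two heavy atoms, drawn single on both sides, appears as Si8-S2 with a bond order of 0.80 at the transition state.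

Where does this point lie between reactant and product? The transition state is central, and the path has a single stage.

The drawing puts opposite formal charges on two neighbours, which raises a question of its own: how does the charge on each of them change on the way to the saddle point? The silicon side has -0.07 e on Si8 at the reactant end of the path against 0.17 e on Si8 at the transition state. The sulfur side has 0.21 e on S2 at the reactant end of the path against -0.03 e on S2 at the transition state.

Which motion carries the hydrogen over? The saddle point has a single imaginary frequency of 863i cm-1. Of the stretching of the two forming and breaking bonds in the imaginary mode, S2-H2 makes up 64%.

Now the height of the pass. Energies are given in electronic energy at ωB97M-V/def2-TZVP//B3LYP-D3(BJ)/def2-SVP in the gas phase and a barrier is counted from the reactant at its lowest located minimum, unless something else is named. The calculation puts this step at a barrier of 21.9 kcal/mol above the reactant at its lowest located minimum, in electronic energy at ωB97M-V/def2-TZVP//B3LYP-D3(BJ)/def2-SVP in the gas phase.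

And where does the step end? Its close comes with a -41.5 kcal/mol reaction energy between the reactant and the product, each at its lowest located minimum, in electronic energy at ωB97M-V/def2-TZVP//B3LYP-D3(BJ)/def2-SVP in the gas phase.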